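Trace the step `Cl[C:10]([CH:1]=[C:2]=[O:9])=[O:5].FC[CH:3]=[O:7]>>FC[C@@H:3]1[O:5][C:10](Cl)=[CH:1][C:2](=[O:9])[O:7]1` along its path from the structures to the result, and state where its transition state lies and how high its barrier stands.

The bonds to be made are O5-C3 and C2-O7. Every pair of atoms bonded on the left stays bonded on the right, so no bond breaks outright. Among the bonds already present, O5-C10 drops to a single bond, C1-C2 drops to a single bond and C3-O7 drops to a single bond, while C10-C1 rises to a double bond.

In `[O:9]=[C:2]=[CH:1][C:10](=[O:5])Cl`, C10 carries the chlorine, is doubly bonded to O5 and is joined to C1. C1 bears one hydrogen and is doubly bonded to C2, and C2 is doubly bonded to O9. In `[O:7]=[CH:3]CF`, C3 carries one hydrogen and the fluoromethyl group and is doubly bonded to O7. The chain O5, C10, C1, C2 offers its two ends to the pair C3 and O7: O5 goes to C3, and C2 goes to O7. The drawn product `O=C1C=C(Cl)O[C@@H](CF)O1` has a six-membered ring, with the chlorine on one ring carbon and the fluoromethyl group on another. As drawn, from left to right, this step is a [4+2] cycloaddition of an alpha-oxoketene with a carbonyl compound to a 1,3-dioxin-4-one.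

Unless something else is named, an energy here is an electronic energy at B3LYP-D3(BJ)/def2-SVP in the gas phase, and a barrier is counted from the complex of the two partners. By bond order is meant the Wiberg bond order in the IAO basis. In the calculation, the atoms to watch are O5, C3, C2 and O7: 1% into the stretch of the path in which the bonds change, the electronic energy at B3LYP-D3(BJ)/def2-SVP in the gas phase stands at 4.0 kcal/mol above the complex of the two partners; O5-C3 is 2.46 Å long (bond order 0.04), C2-O7 is 2.43 Å long (0.07).

Where does the transition state lie? The transition state comes at 50% of the stretch of the path in which the bonds change. How far have the two forming bonds changed at that point? The two forming bonds have made 28% of their change in bond order at the transition state, on average: by that measure (under 40% early, over 60% late) it is early; where it lies on the way, in per cent of the stretch, is another measure. How high does the transition state stand? The calculation gives a 6.4 kcal/mol barrier in electronic energy above the complex of the two partners at B3LYP-D3(BJ)/def2-SVP in the gas phase. Right beside it stands a 9.8 kcal/mol barrier in electronic energy above the complex of the two partners at ωB97M-V/def2-TZVP//B3LYP-D3(BJ)/def2-SVP in the gas phase.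

The atoms to read next are again O5, C3, C2 and O7: 100% into the stretch of the path in which the bonds change, the electronic energy at B3LYP-D3(BJ)/def2-SVP in the gas phase stands at 12.6 kcal/mol below the complex of the two partners; O5-C3 is 1.49 Å long (bond order 0.84), C2-O7 is 1.42 Å long (0.91). The point at 100% of that stretch is not the path's end: its energy stands 3.8 kcal/mol above the minimum at the product end of the path. The step comes out with a -16.4 kcal/mol reaction energy in electronic energy between the minima at the two ends of the path at B3LYP-D3(BJ)/def2-SVP in the gas phase.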